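`O=[S:7]1(=O)[CH2:2][C:3](c2ccccc2Cl)=[C:5](C(F)(F)F)[CH2:6]1>>O=[S:7]=O.FC(F)(F)[C:5]([C:3](c1ccccc1Cl)=[CH2:2])=[CH2:6]`

`O=[S:7]1(=O)[CH2:2][C:3](OC(F)(F)F)=[C:5](C(F)(F)F)[CH2:6]1>>O=[S:7]=O.FC(F)(F)O[C:3](=[CH2:2])[C:5](C(F)(F)F)=[CH2:6]`

As drawn, from left to right, either reaction is a cheletropic loss of sulfur dioxide from a 3-sulfolene to a diene.

Both the 2-chlorophenyl member and the trifluoromethoxy member start from the same skeleton, a five-membered cyclic sulfone with one carbon-carbon double bond in the ring. The ring runs from S7 through C2, C3, C5 and C6 back to S7. S7 carries two oxygen atoms, C2 and C6 are methylene carbons, and C3 and C5 share the double bond. C5 bears a trifluoromethyl group in both members.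

The bond changes are common to the two reactions. C2-S7 and C6-S7 break, and no bond forms between atoms that were unbonded in the ring. C2-C3 rises to a double bond, C5-C6 rises to a double bond, and C3-C5 drops to a single bond.

The one group that is changed stands on C3, an atom of both C2-C3 and C3-C5, and a neighbour of C2 and C5. By way of C2, it is two bonds from S7. In the 2-chlorophenyl member, C3 is joined to a carbon of a benzene ring, and chlorine sits on the adjacent ring carbon. In the trifluoromethoxy member, C3 is joined to an oxygen atom that carries a trifluoromethyl group.

The products are sulfur dioxide, made up of S7 and its two oxygen atoms, and an open-chain diene with methylene ends at C2 and C6.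

The geometries come from B3LYP-D3(BJ)/def2-SVP for both levels; both members' barriers are counted from the reactant at its lowest located minimum; the numbers compared are electronic energies in the gas phase; which barrier is the lower is said only for gaps over 1.0 kcal/mol.

The barriers at B3LYP-D3(BJ)/def2-SVP are 20.5 kcal/mol for the 2-chlorophenyl member and 19.6 kcal/mol for the trifluoromethoxy member; with 0.9 kcal/mol between the two, the barriers are too close to call.

At ωB97M-V/def2-TZVP the calculation gives 34.5 kcal/mol for the 2-chlorophenyl member and 33.2 kcal/mol for the trifluoromethoxy member, a gap of 1.3 kcal/mol with the trifluoromethoxy member as the lower.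

With the change of level the 2-chlorophenyl member's barrier moves by +14.0 kcal/mol and the trifluoromethoxy member's by +13.6 kcal/mol; the gap between the two, counted as the trifluoromethoxy member's barrier less the 2-chlorophenyl member's, changes from -0.9 kcal/mol to -1.3 kcal/mol, by 0.4 kcal/mol.

Over 397 counted pairs, made of 293 reactions of this class, by size, the median move is 13.9 kcal/mol for a barrier and 0.6 kcal/mol for a gap, and eight gaps of ten move by 1.1 kcal/mol or less; among the 225 pairs with a called gap at B3LYP-D3(BJ)/def2-SVP the order is the same at ωB97M-V/def2-TZVP for 188, the other way round for none and too close to call for 37; the count takes in this pair too.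

Should a further pair of this class come up, the gap at B3LYP-D3(BJ)/def2-SVP carries over to ωB97M-V/def2-TZVP as it is, within 1.1 kcal/mol in eight cases of ten; the barriers themselves move at least twice as far: 13.9 kcal/mol in the median against 0.6 kcal/mol; what is counted is what the change of level does to a pair's gap, not the error of either level.

For this pair the gap's move is 0.4 kcal/mol: within the 1.1 kcal/mol that covers eight cases of ten; at B3LYP-D3(BJ)/def2-SVP the two are too close to call; at ωB97M-V/def2-TZVP the trifluoromethoxy member has the lower barrier.

How often such an estimate holds was counted on some computed cases of the class; for further cases it may hold less often.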